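Student: If somebody looks only at the drawn structures of this hydroxyl shift, how close can they come to the barrier and to the geometry of the transition state?

Tutor: Let us begin with what the forecaster could see, and what not. It had the two structures, the reactant `C=[C:1]([OH:8])/[C:3](N)=[C:5](/C)O` and the product `C=[C:1]=[C:3](N)[C:5](C)(O)[OH:8]`, the list of bonds that change, and the name of the method. It had no energy, no length and no bond order from the calculation.

Read the structures yourself. In the reactant the hydroxyl oxygen O8 sits on C1, and C1 is joined to C3, which carries the amino group. C3 is joined by a double bond to C5, which carries a methyl group and a hydroxyl group of its own. In the product O8 stands on C5. That means C1-O8 breaks and C5-O8 forms. Along the carbon chain, C3-C5 drops to a single bond and C3-C1 rises to a double bond, so that C1 ends up as the middle carbon of an allene and C5 carries two hydroxyl groups. The reacting atoms C1, C3, C5 and O8 form a ring of four atoms at the transition state.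

Now the forecast. The forecaster pictured O8 bridging the three-carbon unit, and it thought that the oxygen would be partly bonded to both ends at the saddle point. It reasoned that a thermal shift of this kind through a four-membered arrangement should be costly, and that orbital overlap for such a path should be poor. The forecaster thought the amino group on C3 would help only slightly. It also argued that trading a conjugated dienol for an allene and a carbon with two hydroxyl groups should leave the product above the reactant in energy. From that the forecaster inferred that the transition state should be late, with the new bond to O8 expected to be the shorter of the two. Both distances were expected to be long, as the forecaster thought usual for an oxygen bridging two carbons.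

We turn to the computed geometry, starting with the bond that is made. The optimised saddle point has C5-O8 at 1.65 Å at the transition state, and the same bond ends as C5-O8 at 1.40 Å at the product end of the path. The blind forecast of 1.95 Å for C5-O8 at the transition state came out 0.30 Å too long. The bond that is given up starts as C1-O8 at 1.38 Å at the reactant end of the path, and the saddle point shows C1-O8 at 1.66 Å at the transition state. For this second distance, the forecast of 2.10 Å for C1-O8 came out 0.44 Å too long.

Lengths are one way of asking how far the shift has come; bond orders are another. A word on terms: by bond order is meant the Wiberg bond order in the IAO basis, by charge the IAO charge, at B3LYP-D3(BJ)/def2-SVP. In the calculation, C5-O8 has covered 65% of the way to its product bond order at the transition state, while C1-O8 has covered 40% of the way to its product bond order. Averaged, the two forming and breaking bonds have made 52% of their change in bond order on average. On the position of the saddle point along the path, the blind forecast that the transition state would be late does not hold: the transition state is central.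

What remains is the height of the climb. The convention comes before the value: what follows is electronic energy at ωB97M-V/def2-TZVP on geometries from B3LYP-D3(BJ)/def2-SVP in the gas phase wherever nothing else is named, with each barrier counted from the minimum at the reactant end of the path. The two ends of the path are separated by a reaction energy of 14.8 kcal/mol in electronic energy between the minima at the two ends of the path at ωB97M-V/def2-TZVP//B3LYP-D3(BJ)/def2-SVP in the gas phase. Getting O8 across costs a 71.5 kcal/mol barrier in electronic energy above the minimum at the reactant end of the path at ωB97M-V/def2-TZVP//B3LYP-D3(BJ)/def2-SVP in the gas phase. As to that height, the blind forecast of 54.0 kcal/mol for the barrier in electronic energy above the minimum at the reactant end of the path at ωB97M-V/def2-TZVP//B3LYP-D3(BJ)/def2-SVP in the gas phase came out 17.5 kcal/mol too low.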